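`FC(F)[C:8]1=[CH:1][CH2:5][CH2:7]1`

Difluoromethyl group on C8, one hydrogen on C1 next door, and two methylene carbons, C5 and C7, with C7 bonded to C8 and C5 bonded to C1: `FC(F)[C:8]1=[CH:1][CH2:5][CH2:7]1>>FC(F)[C:8]([CH:1]=[CH2:5])=[CH2:7]`. As drawn, from left to right, this step is an electrocyclic ring opening of a cyclobutene.

Reactant first, `FC(F)[C:8]1=[CH:1][CH2:5][CH2:7]1`: a cyclobutene, with a ring of four carbons. C8 and C1 share the one double bond of the ring. C8 bears no hydrogen: its three neighbours are C1, C7 and the carbon of the difluoromethyl group. That outside carbon holds two fluorines and one hydrogen, and it carries no label, as none of its bonds changes in the drawn step. So the fluorines stand on the carbon next to C8, and no fluorine is on a ring atom. C1 bears one hydrogen and is bonded to C5. C5 and C7 hold two hydrogens each, and the single bond between them is the ring edge across from the double bond.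

Now the bonds. C5-C7 breaks, and no bond forms between atoms that were apart. C1-C5 rises to a double bond. C8-C7 rises to a double bond. C1-C8 drops to a single bond. Every hydrogen and fluorine stays on the atom it started on.

The product, `FC(F)[C:8]([CH:1]=[CH2:5])=[CH2:7]`, has no ring: it is an open diene with the carbon chain C5, C1, C8, C7. C5 and C7 are now terminal methylene ends, and the difluoromethyl group sits on C8, an inner carbon of the diene.

In this class one molecule passes through the saddle point; level, geometries and harmonic frequencies: B3LYP-D3(BJ)/def2-SVP, gas phase; both barriers count from the reactant at its lowest located minimum. The energy that vibrations keep at absolute zero, the zero-point energy, differs between starting point and saddle point: that difference is added. 36.0 kcal/mol in electronic energy, 34.2 kcal/mol with zero-point energy: a correction of -1.8 kcal/mol. 208 reactions of the class are counted: their median correction is -1.8 kcal/mol, and four of five run from -2.1 kcal/mol to -1.6 kcal/mol. Among these reactions a correction of -1.8 kcal/mol brought the electronic barrier to the one with zero-point energy, within a margin of 0.3 kcal/mol, in at least four cases in five. Here: 36.0 kcal/mol less 1.8 kcal/mol leaves 34.2 kcal/mol, against 34.2 kcal/mol computed: 0.0 kcal/mol apart, inside the margin.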